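Which bonds are made and broken in `C1CC1[S@:1]([S:8][CH3:7])=[O:6]>>[CH2:7]=[S:8].C1CC1[S:1][OH:6]`, and how high is the barrier of this step?

The step drawn here, read from left to right, is a syn elimination of a thiosulfinate over five centres, giving a thiocarbonyl compound and a sulfenic acid.

Two bonds break and one forms: H7-C7 and S8-S1 break, and H7-O6 forms. In the reactant, S1 is a stereocentre that carries the cyclopropyl ring, the doubly bonded O6 and S8. S8 joins S1 to the methyl carbon C7, and H7 is one of the three hydrogens on C7. C7-S8 rises to a double bond, which gives thioformaldehyde, with two hydrogens on C7. In the sulfenic acid, O6 now bears the former H7, and S1 bears the cyclopropyl ring and a single bond to O6.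

Harmonic frequencies, geometries and energies all come from B3LYP-D3(BJ)/def2-SVP, gas phase; both barriers are heights above the reactant at its lowest located minimum; throughout this class one molecule passes through the saddle point. At absolute zero the vibrations still hold energy, the zero-point energy; its change up to the saddle point corrects the electronic barrier. With zero-point energy the barrier of this step reads 15.7 kcal/mol, in electronic energy 19.1 kcal/mol: they differ by the correction, -3.4 kcal/mol. In the 96 steps counted for this class the median correction is -3.5 kcal/mol, four in five from -3.9 kcal/mol to -3.3 kcal/mol; this step's correction lies inside that range. A margin of 0.4 kcal/mol around the electronic barrier less 3.5 kcal/mol took in at least four in five of these steps: keep it for a further step. Applied here the rule yields 15.6 kcal/mol, the calculation 15.7 kcal/mol; that leaves 0.1 kcal/mol, which is inside the margin. A basis as small as def2-SVP describes oxidised sulfur poorly. This step's electronic barrier is better taken from ωB97M-V/def2-TZVP, which on the same geometries gives 30.4 kcal/mol.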